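`[H]/N=[C:3](\N)[C:8](=C)/[CH:1]=[N:2]/N`

C3-N2 forms. C3-C8 breaks. Both claims concern the reaction `[H]/N=[C:3](\N)[C:8](=C)/[CH:1]=[N:2]/N>>[H]/N=[C:3](\N)[N:2](N)[CH:1]=[C:8]=C`, and each stays only a claim until it has been checked atom by atom, and the drawn structures are the place to check it. In the reactant, C3 carries two nitrogens, one of them doubly bonded, and is joined to C8. C8 carries a methylene end and is joined to C1, and C1 bears one hydrogen and is doubly bonded to N2, which carries an amino group. In the product, C3 is joined to the same two nitrogens and to N2, so C3 has traded C8 for N2. The amino group stays on N2, and the methylene end stays on C8. Neither nitrogen on C3 is among the atoms that change bonds. The list has two more entries: C8-C1 rises to a double bond and C1-N2 drops to a single bond. In the product, C8 has double bonds to C1 and to the methylene end. The atoms C3, C8, C1 and N2 are a chain in the reactant, and the reacting atoms form a ring of four atoms at the transition state.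

Two conventions come in here, and nothing below can be judged without them. Unless something else is named, an energy here is an electronic energy at B3LYP-D3(BJ)/def2-SVP in the gas phase, and a barrier is counted from the minimum at the reactant end of the path. By bond order is meant the Wiberg bond order in the IAO basis, by charge the IAO charge.

Look at C3 and N2, unbonded in the drawn reactant, and at C3-C8 beside them. What lengths and bond orders do they show on the climb? 24% into the stretch of the path in which the bonds change, the electronic energy at B3LYP-D3(BJ)/def2-SVP in the gas phase stands at 59.8 kcal/mol above the minimum at the reactant end of the path; C3-N2 is 1.91 Å long (bond order 0.25), C3-C8 is 1.62 Å long (0.88).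

Where along this stretch does the transition state lie? The transition state comes at 52% of the stretch of the path in which the bonds change. Judged by how far the bond changes have come, the transition state is central. The path has a single stage.

And what do C3-N2 and C3-C8 show at that saddle point? 52% into the stretch of the path in which the bonds change, the electronic energy at B3LYP-D3(BJ)/def2-SVP in the gas phase stands at 77.7 kcal/mol above the minimum at the reactant end of the path; C3-N2 is 1.61 Å long (bond order 0.70), C3-C8 is 1.89 Å long (0.51).

How high is the barrier, and does it survive a change of method? The calculation finds a barrier in electronic energy above the minimum at the reactant end of the path at B3LYP-D3(BJ)/def2-SVP in the gas phase that comes to 77.7 kcal/mol. Beside it stands a barrier in electronic energy above the minimum at the reactant end of the path at ωB97M-V/def2-TZVP//B3LYP-D3(BJ)/def2-SVP in the gas phase that comes to 76.5 kcal/mol.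

What remains of C3-C8 beyond the saddle point, and what has become of C3-N2? 99% into the stretch of the path in which the bonds change, the electronic energy at B3LYP-D3(BJ)/def2-SVP in the gas phase stands at 40.6 kcal/mol above the minimum at the reactant end of the path; C3-N2 is 1.44 Å long (bond order 0.96), C3-C8 is 2.55 Å long (0.02). The point at 99% of that stretch is not the path's end: its energy stands 17.7 kcal/mol above the minimum at the product end of the path. The calculation gives a reaction energy of 22.9 kcal/mol in electronic energy between the minima at the two ends of the path at B3LYP-D3(BJ)/def2-SVP in the gas phase.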